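`C[c:7]1[n:2][n:6][n:9](-c2ccc(-c3c(F)c(F)c(F)c(F)c3F)cc2)[n:8]1`

Which bonds have to be made and broken among C7, N2, N6, N8 and N9 in `C[c:7]1[n:2][n:6][n:9](-c2ccc(-c3c(F)c(F)c(F)c(F)c3F)cc2)[n:8]1>>C[C:7]#[N+:8][N-:9]c1ccc(-c2c(F)c(F)c(F)c(F)c2F)cc1.[N:2]#[N:6]`? As drawn, from left to right, this step is a loss of dinitrogen from a 2,5-disubstituted tetrazole to a nitrile imine.

Take the ring of the reactant and walk round it with me. It has five atoms: C7, then N2, N6, N9 and N8, and N8 closes back onto C7. So you have one carbon and four nitrogens. What sits on them? C7 carries a methyl group. N9 carries the aryl group: a benzene ring joined through one carbon to N9, and on the carbon opposite it a second benzene ring whose five remaining positions all hold fluorine. N2, N6 and N8 carry no substituent at all. That leaves N9 flanked by N6 and N8, and C7 flanked by N2 and N8, with N8 the one ring atom between the two substituted positions.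

Now the list of changes. How many bonds form? None as drawn: every bond in the products joins a pair of atoms already bonded in the reactant. Two bonds break, C7-N2 and N9-N6. Those two cuts open the ring and take out N2 and N6, which are neighbours in it. Two further bonds change their order: C7-N8 rises to a triple bond, and N6-N2 rises to a triple bond. N8 and N9 stay bonded to each other.

What is new in the products? Dinitrogen, `[N:2]#[N:6]`, stands as a molecule of its own, made of N2 and N6. The other product, `C[C:7]#[N+:8][N-:9]c1ccc(-c2c(F)c(F)c(F)c(F)c2F)cc1`, is an open chain: N8 now bears a formal positive charge, N9 a formal negative charge and still the aryl group, and C7 still the methyl group.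

In this class one molecule passes through the saddle point; level, geometries and harmonic frequencies: B3LYP-D3(BJ)/def2-SVP; an ideal gas, 298.15 K, 1 atm; barriers count from the minimum at the reactant end of the path. A Gibbs free energy of activation adds to the electronic barrier the changes in zero-point energy, thermal enthalpy and, times minus the temperature, entropy. A correction of -4.1 kcal/mol leads from 38.1 kcal/mol in electronic energy to 34.0 kcal/mol in free energy. By itself the entropy term is -1.1 kcal/mol: on one molecule's way to the saddle point, translation and nearly all rotation stay as they were. 56 reactions counted for the class: a median correction of -4.3 kcal/mol, four in five between -4.9 kcal/mol and -3.9 kcal/mol; here it lies inside that range. For a further reaction of the class: its electronic barrier less 4.3 kcal/mol, margin 0.6 kcal/mol: enough in at least four of five counted reactions. Here: 33.8 kcal/mol with the median correction, 34.0 kcal/mol by the calculation: 0.2 kcal/mol apart, inside the margin.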